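Which bonds have to be made and broken, label by label, in `[H]/[N:7]=[C:8](\C)[CH:2]=[C:3]=C.[CH4:6]>>C=[C:3](/[CH:2]=[C:8](/C)[NH2:7])[CH3:6]`?

The steps classed with this one are steps that start from two molecules, taken from a public data set and computed anew; they share one pattern of bonds with it: a carbon-carbon bond forms, a hydrogen-nitrogen bond forms, a carbon-hydrogen bond breaks, a carbon-carbon single bond becomes a double bond, a carbon-carbon double bond becomes a single bond and a carbon-nitrogen double bond becomes a single bond. The class takes in which changing bonds share an atom and leaves out all else in a structure; in size the members go up to 9 non-hydrogen atoms.

What are the two molecules? One of them, `[H]/[N:7]=[C:8](\C)[CH:2]=[C:3]=C`, joins an imine to an allene. N7 carries one hydrogen and is double-bonded to C8. C8 bears a methyl group and is singly bonded to C2. C2 bears one hydrogen and is double-bonded to C3, the central allene carbon, which carries a terminal methylene group by a further double bond. The other molecule, `[CH4:6]`, is methane, with C6 as its carbon and H6 as the one of its four hydrogens that reacts.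

Which bonds are made and broken? C6-H6 breaks, C6-C3 forms and N7-H6 forms.

Which bonds change their order? C8-N7 drops to a single bond, C8-C2 rises to a double bond and C3-C2 drops to a single bond.

How do the reacting atoms stand at the saddle point? They form a ring of six atoms: C3, C2, C8, N7, H6 and C6.

What is new in the product? `C=[C:3]([CH3:6])/[CH:2]=[C:8](/C)[NH2:7]` is a diene: C8 now bears an amino group beside its methyl group, and C3 bears a new methyl group beside its methylene group.

Measured from the separated molecules, the two barriers share one level, B3LYP-D3(BJ)/def2-SVP in the gas phase, which also gave geometries and harmonic frequencies; in this class two molecules meet at the saddle point. Zero-point energy is what a molecule's vibrations keep at absolute zero; a barrier takes in its change from starting point to saddle point. A correction of -1.2 kcal/mol leads from this step's barrier of 43.5 kcal/mol in electronic energy to 42.3 kcal/mol with zero-point energy. 48 of this class's steps give a median correction of -1.2 kcal/mol; their middle four fifths span -2.0 kcal/mol to -0.3 kcal/mol; the step told here lies inside that range. Taking 1.2 kcal/mol off the electronic barrier of each of these steps gave the one with zero-point energy to within 0.9 kcal/mol in at least four cases in five: the margin to keep. Here: 43.5 kcal/mol less 1.2 kcal/mol leaves 42.3 kcal/mol, against 42.3 kcal/mol computed: 0.0 kcal/mol apart, inside the margin.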